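`C#C[CH:1](C[C:3](O)=[O:5])[OH:6]`

C1 carries the ethynyl group, the hydroxyl oxygen O6 and the hydrogen H1, and one methylene along the chain C3 is the carbon of a carboxylic acid group with its carbonyl oxygen O5, as drawn in `C#C[CH:1](C[C:3](O)=[O:5])[OH:6]>>C#C[C:1](C[CH:3](O)[OH:5])=[O:6]`. A class here gathers steps in which the same bonds change; in this step a carbon-hydrogen bond forms, a hydrogen-oxygen bond forms, a carbon-hydrogen bond breaks, a hydrogen-oxygen bond breaks, a carbon-oxygen single bond becomes a double bond and a carbon-oxygen double bond becomes a single bond; its fellow members are steps that start from one molecule, from two public data sets, recomputed here. The class takes in which changing bonds share an atom and leaves out all else in a structure; in size the members go up to 10 non-hydrogen atoms.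

To a synthetic chemist the reactant `C#C[CH:1]([OH:6])C[C:3](=[O:5])O` is a secondary propargylic alcohol and a carboxylic acid in one small molecule, with no partner and no reagent in the drawing. Two hydrogens change owners. H1 passes from carbon to carbon: C1-H1 breaks and C3-H1 forms. H6 passes from oxygen to oxygen: O6-H6 breaks and O5-H6 forms. C1-O6 rises to a double bond and C3-O5 drops to a single bond. In oxidation state terms, the alcohol carbon C1 is oxidised and the acid carbon C3 is reduced, within one molecule. At the saddle point, C1, H1, C3, O5, H6 and O6 form a ring of six atoms. The product `C#C[C:1](=[O:6])C[CH:3](O)[OH:5]` has a new ketone at C1, flanked by the ethynyl group and the methylene, and C3 now bears the former H1 and two hydroxyl groups, as the hydrate of an aldehyde.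

Geometries from B3LYP-D3(BJ)/def2-SVP; on them electronic energies in the gas phase, barriers from the minimum at the reactant end of the path. From B3LYP-D3(BJ)/def2-SVP to ωB97M-V/def2-TZVP this step's barrier goes from 66.7 kcal/mol to 72.4 kcal/mol: by +5.7 kcal/mol. The class's own record, 80 steps computed alike: a median move of +3.2 kcal/mol, eight of ten from +1.9 kcal/mol to +5.4 kcal/mol: this step lies over the upper end of that span. What carries over to a next step computed alike is the barrier at B3LYP-D3(BJ)/def2-SVP plus the class's median, with an allowance of 2.2 kcal/mol, as an estimate of the barrier at ωB97M-V/def2-TZVP: in the class itself that held for eight of ten or more of the steps. With nothing added this step's barriers at B3LYP-D3(BJ)/def2-SVP and at ωB97M-V/def2-TZVP lie 5.7 kcal/mol apart; with the median added the sum reads 69.9 kcal/mol and misses by 2.5 kcal/mol: outside the allowance. This step is itself among the 80 steps counted.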